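In `c1ccc([N-:2][N+:8]#[CH:4])cc1` a phenyl ring stands on N2, the nitrogen with the formal negative charge. N2 is joined to N8, the formally positive nitrogen, and N8 is triple-bonded to C4, which carries one hydrogen. In `COC(=O)OC[C:7]#[CH:6]` the triple bond runs from C6, which carries one hydrogen, to C7, which carries a methylene group, and that group leads through oxygen to a methyl carbonate. The drawn product is `COC(=O)OC[c:7]1[cH:4][n:8][n:2](-c2ccccc2)[cH:6]1`, in which C4-C7 and N2-C6 are new bonds and the phenyl ring stays on N2. Those bonds close a five-membered ring. The step drawn here, read from left to right, is a 1,3-dipolar cycloaddition of a nitrile imine to an alkyne.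

From these structures one would expect the phenyl group to delocalize the dipole and slightly raise the barrier. The forecaster judged the alkyne essentially unactivated and expected only a weak inductive pull from the carbonate. Neither partner should bring a strong electronic bias to the barrier. The forecaster expected a strongly downhill step. Two pi bonds should become two sigma bonds, and the aromatic product should add a large stabilization on top. The forecaster reasoned that the high energy of the dipole would enlarge the driving force further.

The first question is the height of the barrier. Energies are given in electronic energy at ωB97M-V/def2-TZVP//B3LYP-D3(BJ)/def2-SVP in the gas phase and a barrier is counted from the separated molecules, unless something else is named. The saddle point then stands at a 7.5 kcal/mol barrier at ωB97M-V/def2-TZVP//B3LYP-D3(BJ)/def2-SVP in the gas phase, in electronic energy, above the separated molecules. The blind forecast of 11.0 kcal/mol for the barrier in electronic energy above the separated molecules at ωB97M-V/def2-TZVP//B3LYP-D3(BJ)/def2-SVP in the gas phase lies 3.5 kcal/mol over the calculated value.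

The separated molecules are one starting point of the count. The two partners also form a complex at the reactant end of the path, and from this minimum the calculation finds a 13.5 kcal/mol barrier at ωB97M-V/def2-TZVP//B3LYP-D3(BJ)/def2-SVP in the gas phase, in electronic energy, above the complex of the two partners. Counted from the complex of the two partners the barrier in electronic energy at B3LYP-D3(BJ)/def2-SVP in the gas phase is 8.6 kcal/mol higher than counted from the separated molecules. One caution: in a basis of this size each partner borrows the other's basis functions once the two are close, which lowers the complex and the transition state by a few kcal/mol against the separated molecules (basis-set superposition).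

Next comes the level of theory. Level after level on the same structures (the saddle point and the minima on both sides, from B3LYP-D3(BJ)/def2-SVP), the barrier in electronic energy above the separated molecules in the gas phase reads 4.2 kcal/mol at B3LYP-D3(BJ)/def2-SVP, 9.2 kcal/mol at M06-2X/def2-TZVP, 3.9 kcal/mol at PBE0-D3(BJ)/def2-SVP, 5.3 kcal/mol at PBE0-D3(BJ)/def2-TZVP and 7.5 kcal/mol at ωB97M-V/def2-TZVP. Each of the following comparisons takes the geometry's own level as its reference. From B3LYP-D3(BJ)/def2-SVP to M06-2X/def2-TZVP//B3LYP-D3(BJ)/def2-SVP the barrier, counted from the separated molecules, rises by 5.0 kcal/mol; both barriers are in electronic energy in the gas phase. From B3LYP-D3(BJ)/def2-SVP to PBE0-D3(BJ)/def2-SVP//B3LYP-D3(BJ)/def2-SVP the barrier, counted from the separated molecules, moves by 0.3 kcal/mol: the two values count as about the same; both barriers are in electronic energy in the gas phase. A third pair completes the comparison: from B3LYP-D3(BJ)/def2-SVP to PBE0-D3(BJ)/def2-TZVP//B3LYP-D3(BJ)/def2-SVP the barrier, counted from the separated molecules, rises by 1.1 kcal/mol; both barriers are in electronic energy in the gas phase.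

What remains is where the step leads. The step has a -113.8 kcal/mol reaction energy at ωB97M-V/def2-TZVP//B3LYP-D3(BJ)/def2-SVP in the gas phase, in electronic energy, between the separate, relaxed molecules of the two sides. The blind forecast of -72.0 kcal/mol for the reaction energy in electronic energy between the separate, relaxed molecules of the two sides at ωB97M-V/def2-TZVP//B3LYP-D3(BJ)/def2-SVP in the gas phase lies 41.8 kcal/mol over the calculated value. The path has a -106.8 kcal/mol reaction energy at ωB97M-V/def2-TZVP//B3LYP-D3(BJ)/def2-SVP in the gas phase, in electronic energy, between the minima at the two ends of the path. The same minima show a -102.7 kcal/mol reaction energy at B3LYP-D3(BJ)/def2-SVP in the gas phase, in electronic energy, between the minima at the two ends of the path.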